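The step `N#C[C@@H:9]1[C:2](=O)[CH:1]=[C:3]1C1OCCO1>>N#C/[CH:9]=[C:3](/C1OCCO1)[CH:1]=[C:2]=O` has one bond to break, C2-C9, and no bond to make between atoms that stand apart in the reactant.

The step drawn here, read from left to right, is an electrocyclic ring opening of a cyclobutenone to a vinylketene.

What is the reactant? Its four-membered carbon ring is made of C9, C2, C1 and C3. C2 is the carbonyl carbon of the ring, joined to C9 and to C1. C1 bears one hydrogen and has the only double bond of the ring, to C3. C3 has a single ring bond to C9, and outside the ring it bears a dioxolane ring, attached through the carbon between that ring's two oxygens. C9 is the one stereocentre drawn, and it bears one hydrogen and the cyano group.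

Which ring is opened? C2-C9 breaks, the bond between the carbonyl carbon and the carbon that bears the cyano group. The four-membered ring is lost. The dioxolane ring and the cyano group stand unchanged on both sides of the arrow, and no atom bears a formal charge on either side.

What replaces the lost bond? C2-C1 rises to a double bond, and C3-C9 rises to a double bond. C1-C3 drops to a single bond.

What is new in the product? It has an open carbon chain that ends in a ketene: C2 now bears only C1 and the oxygen, with a double bond to each. C9 is no longer a stereocentre, and as drawn its cyano group stands on the same side of the new double bond as C1.

Counted from the reactant at its lowest located minimum: electronic energies, gas phase, geometries from B3LYP-D3(BJ)/def2-SVP throughout.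

Between M06-2X/def2-TZVP and ωB97M-V/def2-TZVP this step's barrier moves by +0.6 kcal/mol: from 24.2 kcal/mol to 24.8 kcal/mol.

Of its class 578 steps are computed alike: for them that move has a median of +0.8 kcal/mol, and eight of ten lie between +0.4 kcal/mol and +1.2 kcal/mol: this step lies inside that span.

Add the class's median to a barrier at M06-2X/def2-TZVP: in eight of ten or more of these steps the sum lay within 0.4 kcal/mol of the barrier at ωB97M-V/def2-TZVP; on a next step of the class allow for as much.

Tried on this step: 25.0 kcal/mol expected, 24.8 kcal/mol found at ωB97M-V/def2-TZVP: off by 0.2 kcal/mol, inside the allowance.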